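What exactly changes between the two molecules on the left of this step and the one on the right?

Start with the groups at the reacting atoms in the reaction as drawn: `COC(=O)[N-:3][N+:8](C)=[CH2:6].Cl[C:1]#[CH:5]>>COC(=O)[N:3]1[N:8](C)[CH2:6][C:1](Cl)=[CH:5]1`. As drawn, from left to right, this step is a 1,3-dipolar cycloaddition of an azomethine imine to an alkyne.

In the azomethine imine, N3 carries the negative formal charge and a methoxycarbonyl group, a methyl ester joined to nitrogen through its carbonyl carbon. Its neighbour N8 carries the positive formal charge and a methyl group, and it is double-bonded to C6, a methylene end with two hydrogens. In the alkyne, C1 bears the chlorine, C5 bears one hydrogen, and a triple bond joins them.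

The right side holds one neutral molecule with every atom of both partners in it. Its ring has five atoms, and no formal charge remains anywhere. Two bonds form: C6-C1 joins the methylene end to the chlorine-bearing carbon, and N3-C5 joins the acylated nitrogen to the hydrogen-bearing carbon. No bond is gone outright on the product side. C6-N8 drops to a single bond. C1-C5, a triple bond in the alkyne, is a double bond in the product, with chlorine on one end and N3 on the other.

Only the level of the energy changes: the geometries are those of B3LYP-D3(BJ)/def2-SVP; a reaction energy is the difference between the separate, relaxed molecules of the two sides; electronic energies in the gas phase are used throughout. From B3LYP/def2-SVP to B3LYP-D3(BJ)/def2-SVP this step's reaction energy goes from -63.1 kcal/mol to -69.3 kcal/mol, a shift of -6.2 kcal/mol. In this class, with 137 steps counted, the shift has a median of -7.9 kcal/mol, eight of ten from -9.4 kcal/mol to -6.8 kcal/mol; this step is among those counted and lies over that span. As to a further step of the class, the estimate of the reaction energy at B3LYP-D3(BJ)/def2-SVP is the value at B3LYP/def2-SVP less 7.9 kcal/mol, usually to within 1.5 kcal/mol, that span's farthest reach from its median; that margin is on the change of level alone. On this step: -63.1 kcal/mol less 7.9 kcal/mol gives -71.0 kcal/mol; the calculation at B3LYP-D3(BJ)/def2-SVP has -69.3 kcal/mol, a gap of 1.7 kcal/mol, outside the margin.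

How often such an estimate holds was counted on some computed cases of the class; for further cases it may hold less often.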